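Which bonds have to be made and broken among the named atoms of `CC[CH2:1][C:7]1([Se@@:9](C)=[O:8])CCCC1>>CC[CH:1]=[C:7]1CCCC1.C[Se:9][OH:8]`?

As drawn, from left to right, this step is a selenoxide syn elimination. H1-O8 forms, while H1-C1 and C7-Se9 break. H1 passes from C1 to O8, and Se9 leaves C7 with O8 still bonded to it. C1-C7 rises to a double bond, and the selenium-oxygen link, drawn double in the reactant, is drawn single in the product.

What sits at the reacting atoms in `CC[CH2:1][C:7]1([Se@@:9](C)=[O:8])CCCC1`? C7 is a member of a five-membered carbocycle, and beyond its two ring neighbours it carries Se9 and C1. C1 is a methylene carbon outside the ring: it bears an ethyl group, H1 and one further hydrogen. Se9 bears a methyl group and O8, and it is drawn as a stereocentre.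

What stands on the product side? The alkene `CC[CH:1]=[C:7]1CCCC1` has C7 as its ring carbon and C1 as its carbon outside the ring, with the ethyl group and one hydrogen on C1. In `C[Se:9][OH:8]`, Se9 is bonded to its methyl group and to O8, and the former H1 is bonded to O8.

Every structure stays as optimised in the gas phase; a solvent model changes the energy alone; all barriers rest on electronic energies from B3LYP-D3(BJ)/def2-SVP; barriers are heights above the reactant at its lowest located minimum. In a conductor-like polarizable continuum model of acetonitrile this step's barrier is 18.9 kcal/mol; in the SMD (solvation model based on density) continuum model of acetonitrile it is 18.7 kcal/mol: a change of -0.2 kcal/mol. Taking the 148 counted steps of the class together, the shifts centre on a median of -0.4 kcal/mol, with eight of ten inside -0.7 kcal/mol to -0.1 kcal/mol; this step is one of the counted; it lies within that span. When a further step of the class is taken up, take 0.4 kcal/mol off its barrier in the conductor-like model of acetonitrile to estimate the one in the SMD model of acetonitrile; that estimate has a margin of 0.3 kcal/mol (so far does the span reach from its median); what the margin covers is the shift's spread among the counted steps, not a model's error; with 0.3 kcal/mol of margin on 0.4 kcal/mol, eight cases of ten share the sign of the shift, while its size runs from -0.7 kcal/mol to -0.1 kcal/mol: which way is settled, how far is not. Carried out on this step, the rule gives 18.9 kcal/mol less 0.4 kcal/mol, that is 18.5 kcal/mol, and the calculation in the SMD model of acetonitrile has 18.7 kcal/mol, and that leaves 0.2 kcal/mol, inside the margin; the barrier in the conductor-like model of acetonitrile, left as it is, lies just as far from the value computed in the SMD model of acetonitrile, 0.2 kcal/mol. On the same geometries the more reliable ωB97M-V/def2-TZVP puts this step's gas-phase barrier 8.4 kcal/mol higher than B3LYP-D3(BJ)/def2-SVP does.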